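I start at the reactant end of the path, where every bond still stands as drawn. The reaction in front of me is `C[Si](C)(C)[N:7]=[N+:2]=[N-:9].COC(=O)O[CH:4]=[CH2:1]>>COC(=O)O[C@H:4]1[N:7]([Si](C)(C)C)[N:2]=[N:9][CH2:1]1`. The step drawn here, read from left to right, is a 1,3-dipolar cycloaddition of an azide to an alkene.

I take the azide, `C[Si](C)(C)[N:7]=[N+:2]=[N-:9]`. Its three nitrogen atoms form a chain: N7, N2, N9. N7 carries the silicon atom with its three methyl groups. N2 is the middle atom and has the formal positive charge. N9 is the end atom and has the formal negative charge.

Now the alkene, `COC(=O)O[CH:4]=[CH2:1]`. Its double bond joins C4 and C1. C4 carries one hydrogen and the oxygen of the carbonate group. C1 is the methylene end, with two hydrogens.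

One note for reading the bonds: the bond orders are of Wiberg's kind, in the IAO basis.

I draw the new connections. Two bonds form: N7-C4 and N9-C1. The drawn product, `COC(=O)O[C@@H:4]1[CH2:1][N:9]=[N:2][N:7]1[Si](C)(C)C`, holds a ring of five atoms: C4, N7, N2, N9 and C1. The silicon group stays on N7. The carbonate oxygen stays on C4. In the same step, N7-N2 drops to a single bond and C4-C1 drops to a single bond.

That is all the drawing gives me. What is open now is the path itself. I need one yardstick for the heights: unless something else is named, barriers are counted from the complex of the two partners and given in electronic energy, in the gas phase, at B3LYP-D3(BJ)/def2-SVP.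

I watch two pairs of atoms on the climb: N7 with C4, and N9 with C1. The point at 27% of the stretch of the path in which the bonds change has an electronic energy at B3LYP-D3(BJ)/def2-SVP in the gas phase of 19.9 kcal/mol above the complex of the two partners, with 2.29 Å for N7-C4 (bond order 0.17), 2.28 Å for N9-C1 (0.18).

Where does the transition state lie? The transition state lies at 46% of the stretch of the path in which the bonds change.

How high does it stand? The calculation gives a barrier of 24.0 kcal/mol above the complex of the two partners, in electronic energy at B3LYP-D3(BJ)/def2-SVP in the gas phase. Beside it stands a barrier of 27.7 kcal/mol above the complex of the two partners, in electronic energy at ωB97M-V/def2-TZVP//B3LYP-D3(BJ)/def2-SVP in the gas phase.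

How far have the bond changes come at that saddle point? Judged by how far the bond changes have come at the transition state, 39% on average (under 40% early, over 60% late), the transition state is early; the per cent of the stretch says where it lies on the way, which is another measure. The path runs in one stage.

I stay with N7, C4, N9 and C1. The point at 50% of the stretch of the path in which the bonds change has an electronic energy at B3LYP-D3(BJ)/def2-SVP in the gas phase of 23.8 kcal/mol above the complex of the two partners, with 2.08 Å for N7-C4 (bond order 0.41), 2.01 Å for N9-C1 (0.49). From the point at 50% of that stretch the energy has 41.1 kcal/mol yet to fall to the minimum at the product end of the path. The step has a reaction energy of -17.3 kcal/mol between the minima at the two ends of the path, in electronic energy at B3LYP-D3(BJ)/def2-SVP in the gas phase.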